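What do the two sides of the step `CC(=O)c1cccc([C:8]#[N+:1][S-:7])c1.C[CH:3]=[CH2:9]>>CC(=O)c1cccc([C:8]2=[N:1][S:7][CH2:9][C@H:3]2C)c1` hold, and which bonds between the labelled atoms are new or gone?

Read as drawn, C8 of the left-hand molecule `CC(=O)c1cccc([C:8]#[N+:1][S-:7])c1` bears a benzene ring, and that ring carries an acetyl group meta to C8; next to C8 stands N1 with a formal positive charge, and S7 at the end of the chain has a formal negative charge. Its partner `C[CH:3]=[CH2:9]` is propene: C3 bears a methyl group and one hydrogen, and C9 is a methylene end with two hydrogens.

The step drawn here, read from left to right, is a 1,3-dipolar cycloaddition of a nitrile sulfide to an alkene.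

The product `CC(=O)c1cccc([C:8]2=[N:1][S:7][CH2:9][C@H:3]2C)c1` is one molecule built from both partners, and it has no formal charges. It contains a new five-membered ring. The ring runs from C8 through N1, S7, C9 and C3 back to C8. Two bonds form: C8-C3 joins the carbon of the nitrile sulfide to the methyl-bearing alkene carbon, and S7-C9 joins the terminal sulfur to the methylene end. No link between two atoms breaks outright. C8-N1, drawn triple on the left, drops to a double bond in the ring, and C3-C9 drops to a single bond. On the product side, C8 has three neighbours: the benzene ring, N1 and C3. C3 has four, the methyl carbon, a hydrogen, C8 and C9, and it is drawn as a stereocentre with one configuration.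

All energies are electronic energies in the gas phase; reaction energies are differences between the separate, relaxed molecules of the two sides; only the level of the energy changes: the geometries are those of B3LYP-D3(BJ)/def2-SVP. This step's reaction energy reads -45.3 kcal/mol at B3LYP-D3(BJ)/def2-SVP and -53.3 kcal/mol at ωB97M-V/def2-TZVP; that is a shift of -8.0 kcal/mol. In this class, with 792 steps counted, the shift has a median of -7.6 kcal/mol, eight of ten from -9.4 kcal/mol to -6.3 kcal/mol; this step, one of those counted, lies inside that span. On a further step of the class, take 7.6 kcal/mol off the value at B3LYP-D3(BJ)/def2-SVP, and the result estimates its reaction energy at ωB97M-V/def2-TZVP, usually to within 1.8 kcal/mol, that span's farthest reach from its median; the margin tells how well the one level can stand in for the other in this class, not how accurate either is. Applied to this step, the rule turns -45.3 kcal/mol into -52.9 kcal/mol (less 7.6 kcal/mol); the calculation at ωB97M-V/def2-TZVP has -53.3 kcal/mol; 0.4 kcal/mol apart, inside the margin.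

How often such an estimate holds was counted on some computed cases of the class; for further cases it may hold less often.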